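`c1cc([C@H:4]2[CH:3]=[CH:6][CH2:7]2)ccn1`

The bonds to be made and broken all lie among C4, C3, C6 and C7 in `c1cc([C@H:4]2[CH:3]=[CH:6][CH2:7]2)ccn1>>c1cc(/[CH:4]=[CH:3]/[CH:6]=[CH2:7])ccn1`. The step drawn here, read from left to right, is an electrocyclic ring opening of a cyclobutene.

The reactant is a cyclobutene with a pyridine ring on one of its saturated carbons. Its four-membered ring runs C4, C3, C6, C7 and back to C4. C3 and C6 share the one ring double bond, and each carries a single hydrogen. C7 is a methylene carbon with two hydrogens, bonded to C6 and to C4. C4 carries one hydrogen and the pyridine ring, attached through the ring carbon opposite the nitrogen, and it is drawn as a stereocentre with one defined configuration. Of the four ring carbons, C4 alone bears a substituent; C3, C6 and C7 carry hydrogen and nothing else. The molecule is neutral, with no formal charge on the nitrogen or anywhere else, and the pyridine ring is drawn the same on both sides of the arrow.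

One sigma bond is lost: C4-C7 breaks. This is the ring bond between the substituted carbon and the methylene carbon, and it lies opposite C3-C6 in the ring. No pair of atoms that was unbonded in the reactant ends up bonded, and no hydrogen moves. C4-C3 rises to a double bond. C6-C7 rises to a double bond. C3-C6 drops to a single bond.

The product is an open chain of four carbons, with the C4-C3 double bond drawn trans and a methylene end at C7. C4 now bears the pyridine ring and one hydrogen, and the stereocentre is gone.

Geometries from B3LYP-D3(BJ)/def2-SVP; on them electronic energies in the gas phase, barriers from the reactant at its lowest located minimum. The barrier of this step: 31.3 kcal/mol at M06-2X/def2-TZVP; 32.1 kcal/mol at ωB97M-V/def2-TZVP; the move, +0.8 kcal/mol. The 208 steps of its class computed alike show +0.3 kcal/mol in the median for that change, eight of ten between 0.0 kcal/mol and +0.9 kcal/mol: this step lies inside that span. The class's median move, +0.3 kcal/mol, is small: what counts on a next step of this class computed alike is the allowance: the barrier at M06-2X/def2-TZVP with the median added came within 0.6 kcal/mol of the barrier at ωB97M-V/def2-TZVP in eight of ten or more of these steps. Held against this step: the sum, 31.6 kcal/mol, lies 0.5 kcal/mol from the barrier at ωB97M-V/def2-TZVP, 32.1 kcal/mol: inside the allowance.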